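A forecaster in this case could see the drawn structures, the bonds that change, the level of theory, the medium and what was asked. It could see no energy, no length and no bond order from the calculation. The step as drawn is `Cl[c:6]1o[cH:3][cH:9][cH:1]1.O=C1C=CC(=O)[CH:4]=[C:8]1Br>>O=C1C=CC(=O)[C@@H:4]2[C@:6]3(Cl)O[C@@H:3]([CH:9]=[CH:1]3)[C@:8]12Br`. As drawn, from left to right, this step is a Diels-Alder reaction. Partner A is `Cl[c:6]1[cH:1][cH:9][cH:3]o1`, which bears C1, C3, C6 and C9, and partner B is `O=C1C=CC(=O)[C:8](Br)=[CH:4]1`, which bears C4 and C8.

The drawing alone settles a fair amount. The five-membered ring of partner A holds one oxygen, and C6 and C3 are the two carbons joined to that oxygen. C6 bears the chlorine, C3 bears a hydrogen, and C1 and C9 are the two inner carbons. The six-membered ring of partner B holds two carbonyl groups. C4 and C8 are joined by a double bond, each of them is joined to one carbonyl carbon, and C8 bears the bromine. Two bonds form, C6-C4 and C3-C8, and the ring oxygen of partner A ends up as a bridge in the product. C1-C9 rises to a double bond, while C6-C1, C9-C3 and C4-C8 each drop to a single bond. The path treated here is the exo one, and at its transition state the reacting atoms form a ring of six atoms.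

The forecaster reasoned that the two carbonyl groups and the bromine would make the C4-C8 double bond strongly electron-poor. It judged that this would make partner B a good match for partner A. The forecaster thought that partner A would give up the stabilisation of its ring in the step, and it reasoned that this would keep the barrier from being very low. The forecaster inferred a value for the barrier from the balance of these effects. The forecaster judged C3 the better donor and unencumbered, so it expected C3-C8 to be markedly shorter at the transition state. It reasoned that C6 would be a poorer donor and encumbered by its chlorine, and it expected C6-C4 to stay long. The forecaster assumed that both forming bonds would still be long and both partners only modestly distorted, and it concluded that the transition state would be early.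

What the calculation gives begins with the shape of the path. The path has a single stage. The optimised saddle point has C3-C8 measuring 2.02 Å at the transition state, and the forecast of 2.15 Å for C3-C8 turned out 0.13 Å too long, which counts as a hit. The other forming bond appears in the same structure with C6-C4 measuring 2.18 Å. The forecast of 2.45 Å for C6-C4 turned out 0.27 Å too long. C3-C8 at the transition state, 2.02 Å, is shorter than C6-C4, 2.18 Å. The product has C6-C4 measuring 1.60 Å at the product end of the path and C3-C8 measuring 1.57 Å.

For the electronic description, by bond order is meant the Wiberg bond order in the IAO basis, by charge the IAO charge, at B3LYP-D3(BJ)/def2-SVP. How far have the two new bonds come by the saddle point? The structure there carries a bond order of 0.40 for C6-C4 at the transition state and a bond order of 0.49 for C3-C8. Inside the ring of partner A it has a bond order of 1.62 for C1-C9, a bond order of 1.21 for C6-C1 and a bond order of 1.21 for C9-C3. The drawn double bond of partner B shows a bond order of 1.29 for C4-C8. C6-C4 stands at 44% of its change in bond order, and C3-C8 stands at 52% of its change in bond order. On average the two forming bonds stand at 48% of their change in bond order, with a synchronicity of 0.92 at the transition state. On the place of the saddle point along the path, the blind forecast that the transition state would be early does not hold: this is a central transition state.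

The frontier orbitals come next. The calculation places the HOMO of partner A at -6.3 eV at B3LYP-D3(BJ)/def2-SVP and the LUMO of partner B at -3.9 eV at B3LYP-D3(BJ)/def2-SVP. The gap from the HOMO of partner B to the LUMO of partner A at B3LYP-D3(BJ)/def2-SVP, 7.7 eV, is larger than the gap from the HOMO of partner A to the LUMO of partner B at B3LYP-D3(BJ)/def2-SVP, 2.4 eV.

Energies enter only at this point. Unless something else is named, barriers are counted from the separated molecules and given in electronic energy, in the gas phase, at ωB97M-V/def2-TZVP//B3LYP-D3(BJ)/def2-SVP. On the cost of deforming the partners, the 25.5 kcal/mol of electronic energy to distort partner A, the 18.3 kcal/mol of electronic energy to distort partner B and the electronic interaction energy of -29.3 kcal/mol between them add up to the barrier of 14.5 kcal/mol in electronic energy above the separated molecules at B3LYP-D3(BJ)/def2-SVP in the gas phase. The electronic distortion energy of partner A at B3LYP-D3(BJ)/def2-SVP in the gas phase, 25.5 kcal/mol, is larger than that of partner B, 18.3 kcal/mol. The step as a whole comes to a -12.3 kcal/mol reaction energy between the separate, relaxed molecules of the two sides, in electronic energy at ωB97M-V/def2-TZVP//B3LYP-D3(BJ)/def2-SVP in the gas phase.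

The surrounding medium is tested next. Going from the gas phase to the SMD (solvation model based on density) continuum model of toluene at B3LYP-D3(BJ)/def2-SVP, in electronic energy, moves the barrier, counted from the separated molecules, by 0.6 kcal/mol: the two values count as about the same. Going from the gas phase to the SMD (solvation model based on density) continuum model of acetonitrile at B3LYP-D3(BJ)/def2-SVP, in electronic energy, moves the barrier, counted from the separated molecules, by 0.4 kcal/mol: the two values count as about the same.

The height of the barrier itself remains, and the method is the last thing to vary. Level after level on the same structures (the saddle point and the minima on both sides, from B3LYP-D3(BJ)/def2-SVP), the barrier in electronic energy above the separated molecules in the gas phase reads 14.5 kcal/mol at B3LYP-D3(BJ)/def2-SVP, 26.7 kcal/mol at B3LYP/6-31G(d), 19.3 kcal/mol at B3LYP-D3(BJ)/def2-TZVP, 19.3 kcal/mol at M06-2X/def2-TZVP and 17.4 kcal/mol at ωB97M-V/def2-TZVP. The blind forecast of 15.0 kcal/mol for the barrier in electronic energy above the separated molecules at ωB97M-V/def2-TZVP//B3LYP-D3(BJ)/def2-SVP in the gas phase turned out 2.4 kcal/mol too low.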